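Let us start with what stands on the board. One partner is `C[C:6](O)=[O:4]`: C6 carries a methyl group and a hydroxyl group, and it is drawn with a double bond to O4. The other partner is `C/[CH:2]=[CH:8]\N`: C2 bears a methyl group, C8 bears the amino group, and C2 and C8 are joined by a double bond. The product is `C[C:6]1(O)[O:4][CH:2](C)[CH:8]1N`, a four-membered ring of one oxygen and three carbons. To get there, C6-C8 forms and O4-C2 forms. C8-C2 drops to a single bond, and C6-O4 drops to a single bond as well. At the transition state the reacting atoms form a ring of four atoms.

What would one expect from these drawings alone? The forecaster reasoned that two double bonds could not close such a ring evenly, and that the polarization of both partners should dictate the sequence. It reasoned that the nitrogen lone pair would make C8 the attacking carbon (a mistake, since in an enamine that lone pair makes the far carbon, here C2, the nucleophilic one), and that C6 would be the site attacked, with O4 taking up negative charge. From that mistaken premise, the forecaster expected the carbon-carbon bond to be made ahead of the oxygen-carbon bond, with the methyl group on C2 expected to steady the positive charge left there. It thought that the charge-separated arrangement would not be a minimum without solvent, so it expected one saddle point on a path that would run in two stages. The forecaster judged that the transition state would be central. As for the height, the forecaster argued that the acid carbonyl should be a weak electrophile, and that separating charge without solvent should cost energy.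

Now we walk the path, and we need two conventions. On energies, unless something else is named, an energy here is an electronic energy at B3LYP-D3(BJ)/def2-SVP in the gas phase, and a barrier is counted from the complex of the two partners. On bonding, bond orders are Wiberg bond orders in the IAO basis.

We look at the two contacts across the ring near the reactant end. 4% into the stretch of the path in which the bonds change, the electronic energy at B3LYP-D3(BJ)/def2-SVP in the gas phase stands at 48.5 kcal/mol above the complex of the two partners; C6-C8 is 2.25 Å long (bond order 0.07), O4-C2 is 2.16 Å long (0.04).

Where is the top? For the climb, the calculation gives a barrier in electronic energy above the complex of the two partners at B3LYP-D3(BJ)/def2-SVP in the gas phase that comes to 69.5 kcal/mol. Beside it, on the same geometry, stands a barrier in electronic energy above the complex of the two partners at ωB97M-V/def2-TZVP//B3LYP-D3(BJ)/def2-SVP in the gas phase that comes to 68.2 kcal/mol. On the height, then, the blind forecast of 28.0 kcal/mol for the barrier in electronic energy above the complex of the two partners at B3LYP-D3(BJ)/def2-SVP in the gas phase was 41.5 kcal/mol too low.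

Next we ask where on the path that top lies. The blind forecast that the transition state would be central does not hold: judged by how far the bond changes have come, the transition state is early.

What about the sequence of the two new bonds? The forecast that C6-C8 would change before O4-C2 along the path stays open: the calculation does not settle it.

For the way the changes are spread over the path, the forecast that the path would run in two stages does not hold: along the path the bonds change in one stage.

Last, we go to the product end and look at the same two contacts in the closing ring. 99% into the stretch of the path in which the bonds change, the electronic energy at B3LYP-D3(BJ)/def2-SVP in the gas phase stands at 27.7 kcal/mol above the complex of the two partners; C6-C8 is 1.64 Å long (bond order 0.90), O4-C2 is 1.59 Å long (0.87).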